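Let us put the step on the board: `Clc1ccc([C@@H:9]2[CH:2]=[CH:8][O:3]2)cc1>>Clc1ccc(/[CH:9]=[CH:2]/[CH:8]=[O:3])cc1`. C9 carries the para-chlorophenyl ring and one hydrogen, and it is bonded to O3 and C2. C2 and C8 each carry one hydrogen and are joined by the drawn double bond. C9, C2, C8 and O3 make up a four-membered ring, with O3 bonded to both C8 and C9. Reading across to the right-hand side, O3-C9 breaks and the four-membered ring is open. C2-C9 rises to a double bond, C8-C2 drops to a single bond, and O3-C8 rises to a double bond. C8 is now an aldehyde carbon, and the chlorophenyl ring stands on C9 at the other end of a three-carbon chain. The step drawn here, read from left to right, is a four-electron ring opening of a 2H-oxete.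

The saddle point and the minima on both sides are optimised at B3LYP-D3(BJ)/def2-SVP, and every other level we use here is a single point on those same structures. So we have three questions for the board. How high is the barrier? How much does that number move when we keep the structures and change the level? And what happens to the reaction energy? What follows is electronic energy at B3LYP-D3(BJ)/def2-SVP in the gas phase wherever nothing else is named, with each barrier counted from the reactant at its lowest located minimum.

We take the shifts before the barriers themselves, one level at a time, and begin with the level whose name stands closest to the geometry's own. Going from B3LYP-D3(BJ)/def2-SVP to B3LYP/def2-SVP//B3LYP-D3(BJ)/def2-SVP, in electronic energy in the gas phase, moves the barrier, counted from the reactant at its lowest located minimum, by 0.1 kcal/mol, which counts as about the same. Next we swap the basis set: going from B3LYP-D3(BJ)/def2-SVP to B3LYP-D3(BJ)/6-31G(d)//B3LYP-D3(BJ)/def2-SVP, in electronic energy in the gas phase, moves the barrier, counted from the reactant at its lowest located minimum, by 0.7 kcal/mol, which counts as about the same. Then we change functional and basis set at once: going from B3LYP-D3(BJ)/def2-SVP to PBE0-D3(BJ)/def2-TZVP//B3LYP-D3(BJ)/def2-SVP, in electronic energy in the gas phase, raises the barrier, counted from the reactant at its lowest located minimum, by 2.3 kcal/mol. Finally we change the functional on the original basis set: going from B3LYP-D3(BJ)/def2-SVP to ωB97X-D/def2-SVP//B3LYP-D3(BJ)/def2-SVP, in electronic energy in the gas phase, raises the barrier, counted from the reactant at its lowest located minimum, by 5.8 kcal/mol.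

With the shifts on the board, we can write down the barriers themselves, level by level, in that same order. Keeping the structures of the saddle point and of the minima on both sides as B3LYP-D3(BJ)/def2-SVP gave them, the barrier in electronic energy above the reactant at its lowest located minimum in the gas phase is 16.3 kcal/mol at B3LYP-D3(BJ)/def2-SVP, 16.3 kcal/mol at B3LYP/def2-SVP, 15.6 kcal/mol at B3LYP-D3(BJ)/6-31G(d), 18.6 kcal/mol at PBE0-D3(BJ)/def2-TZVP and 22.1 kcal/mol at ωB97X-D/def2-SVP.

Now the other end of the step, `O=C/C=C/c1ccc(Cl)cc1` against `Clc1ccc([C@@H]2C=CO2)cc1`, again in the same order of levels. At the geometry's own level, the calculation has a reaction energy in electronic energy between the separate, relaxed molecules of the two sides at B3LYP-D3(BJ)/def2-SVP in the gas phase that comes to -34.1 kcal/mol. Beside it we write a reaction energy in electronic energy between the separate, relaxed molecules of the two sides at B3LYP/def2-SVP//B3LYP-D3(BJ)/def2-SVP in the gas phase that comes to -34.4 kcal/mol. The swap of basis set brings a reaction energy in electronic energy between the separate, relaxed molecules of the two sides at B3LYP-D3(BJ)/6-31G(d)//B3LYP-D3(BJ)/def2-SVP in the gas phase that comes to -34.0 kcal/mol. Next on the board goes a reaction energy in electronic energy between the separate, relaxed molecules of the two sides at PBE0-D3(BJ)/def2-TZVP//B3LYP-D3(BJ)/def2-SVP in the gas phase that comes to -29.7 kcal/mol. The column ends with a reaction energy in electronic energy between the separate, relaxed molecules of the two sides at ωB97X-D/def2-SVP//B3LYP-D3(BJ)/def2-SVP in the gas phase that comes to -28.9 kcal/mol.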